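`[BH3-:4][NH3+:2].FC(F)C[CH:8]=[O:3]`

Let us start with the bookkeeping, and you can check it against the structures as we go. Two bonds form, H2-O3 and H4-C8. Two bonds break, H2-N2 and B4-H4. Written out with its labels, the reaction is `[BH3-:4][NH3+:2].FC(F)C[CH:8]=[O:3]>>[BH2:4][NH2:2].FC(F)C[CH2:8][OH:3]`.

Look at the partners. The hydrogen source is `[BH3-:4][NH3+:2]`, drawn with a formal negative charge on B4 and a formal positive charge on N2. H4 sits on B4 and H2 sits on N2. The other partner is the aldehyde `FC(F)C[CH:8]=[O:3]`, whose carbonyl group is C8 and O3; a methylene group joins C8 to the carbon that carries the two fluorine atoms. What comes out? On one side `[BH2:4][NH2:2]`, which has given up both hydrogens and is drawn with no formal charges. On the other side the alcohol `FC(F)C[CH2:8][OH:3]`, where C8 now holds the former H4 and O3 holds the former H2. The bond C8-O3 drops to a single bond.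

So two hydrogens cross from one molecule to the other, each to its own atom of the carbonyl group. That leaves you with questions the drawing cannot answer. Where on the path does the transition state lie? How high is it? Does H2 let go of N2 while it takes hold of O3, or is there a gap between the two events? We shall walk the path from the reactant end and collect the answers as they come.

Two conventions before any number appears. On bonding, by bond order is meant the Wiberg bond order in the IAO basis, by charge the IAO charge. On energies, unless something else is named, an energy here is an electronic energy at B3LYP-D3(BJ)/def2-SVP in the gas phase, and a barrier is counted from the complex of the two partners.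

Now stand at the reactant end of the stretch and look at the four bonds: how distant is H2 from O3, how distant is H4 from C8, and what do the two old bonds to hydrogen look like? In the calculation, at 1% of the stretch of the path in which the bonds change the electronic energy at B3LYP-D3(BJ)/def2-SVP in the gas phase is 5.0 kcal/mol above the complex of the two partners, with H2-O3 at 1.75 Å (bond order 0.08), H4-C8 at 2.07 Å (0.06), H2-N2 at 1.04 Å (0.82), B4-H4 at 1.23 Å (0.90).

Where do you look next? Keep your eye on the same four contacts and go to the top of the energy profile. As for its position, the transition state lies at 44% of the stretch of the path in which the bonds change. There the computed structure tells you where each hydrogen stands between its old atom and its new one: at 44% of the stretch of the path in which the bonds change the electronic energy at B3LYP-D3(BJ)/def2-SVP in the gas phase is 9.5 kcal/mol above the complex of the two partners, with H2-O3 at 1.39 Å (bond order 0.27), H4-C8 at 1.42 Å (0.39), H2-N2 at 1.13 Å (0.63), B4-H4 at 1.35 Å (0.55).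

How high is that top, then? The path's own level gives a barrier of 9.5 kcal/mol in electronic energy above the complex of the two partners at B3LYP-D3(BJ)/def2-SVP in the gas phase. A single-point energy on the same geometries yields a barrier of 13.0 kcal/mol in electronic energy above the complex of the two partners at ωB97M-V/def2-TZVP//B3LYP-D3(BJ)/def2-SVP in the gas phase.

One question is still open, the one about H2. It has one bond to give up and one to make, and you asked whether there is a gap between the two. For this hydrogen the computed bond orders say that along the path H2-O3 and H2-N2 change together.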